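The question: which bonds are new and which are gone when this nitrone and this alkene combine, and what sits at the reacting atoms? In `C=CC[N+:7](=[CH2:2])[O-:3]`, N7 bears an allyl group and the formal positive charge, C2 is an unsubstituted methylene end double-bonded to N7, and O3 is single-bonded to N7 and bears the formal negative charge. In `C/[CH:6]=[CH:5]/C=O`, C6 bears a methyl group and C5 a formyl group, each carbon also has one hydrogen, and the two groups are drawn trans across the C6-C5 double bond. The product side is `C=CC[N:7]1[CH2:2][C@@H:6](C)[C@H:5](C=O)[O:3]1`. As drawn, from left to right, this step is a 1,3-dipolar cycloaddition of a nitrone to an alkene. Two bonds form: C2-C6 joins the methylene end of the nitrone to the methyl-bearing carbon, and O3-C5 joins the oxygen to the formyl-bearing carbon. Gone are the carbon-nitrogen double bond and the carbon-carbon double bond: C2-N7 drops to a single bond, and C6-C5 drops to a single bond. The product holds a five-membered ring of N7, C2, C6, C5 and O3. N7 and O3 carry no formal charge there. C6 and C5 are stereocentres in the product, each with four different substituents and a drawn configuration. Reaction energies are differences between the separate, relaxed molecules of the two sides; electronic energies in the gas phase are used throughout; only the level of the energy changes: the geometries are those of B3LYP-D3(BJ)/def2-SVP. This step's reaction energy is -27.4 kcal/mol at B3LYP-D3(BJ)/def2-SVP and -32.4 kcal/mol at ωB97M-V/def2-TZVP; the shift is -5.0 kcal/mol. In this class, with 482 steps counted, the shift has its median at -3.8 kcal/mol; -6.0 kcal/mol to -2.4 kcal/mol holds eight of ten; this step, one of those counted, lies inside that span. Given a further step of the class, take 3.8 kcal/mol off its reaction energy at B3LYP-D3(BJ)/def2-SVP to estimate the one at ωB97M-V/def2-TZVP, with a margin of 2.2 kcal/mol, as far as that span reaches from the median; it is the shift's spread that the margin measures: how near either level comes to the true value is another matter. Worked on this step, -27.4 kcal/mol less 3.8 kcal/mol makes -31.2 kcal/mol, against -32.4 kcal/mol at ωB97M-V/def2-TZVP; 1.2 kcal/mol apart, inside the margin.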